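One bond has to break in `C[Si](C)(C)[C:9]1=[CH:5][C:2](=O)[C@@H:3]1F>>C[Si](C)(C)/[C:9]([CH:5]=[C:2]=O)=[CH:3]\F`: C2-C3, the ring bond between the carbonyl carbon and the carbon that bears the fluorine. No new bond forms between atoms that were previously unconnected. In the drawing, C5-C9 drops to a single bond, C2-C5 rises to a double bond and C9-C3 rises to a double bond. The reactant contains a four-membered ring, and the product contains no ring. The trimethylsilyl group stays on C9, the fluorine stays on C3, and the oxygen stays on C2. As drawn, from left to right, this step is an electrocyclic ring opening of a cyclobutenone to a vinylketene.

How high is the saddle point between these two structures? How does that height depend on the kind of energy quoted, and on the point from which the count starts? What follows is electronic energy at ωB97M-V/def2-TZVP on geometries from B3LYP-D3(BJ)/def2-SVP in the gas phase, with each barrier counted from the reactant at its lowest located minimum, wherever nothing else is named. The saddle point of this step lies at a barrier of 25.3 kcal/mol above the reactant at its lowest located minimum, in electronic energy at ωB97M-V/def2-TZVP//B3LYP-D3(BJ)/def2-SVP in the gas phase.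

The bare electronic energy is the first rung of a ladder of energies. The next rung adds the zero-point energy, and the step then has a barrier of 23.6 kcal/mol above the reactant at its lowest located minimum, in electronic energy with zero-point energy at ωB97M-V/def2-TZVP//B3LYP-D3(BJ)/def2-SVP in the gas phase. The enthalpy comes next, with a barrier of 23.6 kcal/mol above the reactant at its lowest located minimum, in enthalpy at ωB97M-V/def2-TZVP//B3LYP-D3(BJ)/def2-SVP in the gas phase. The free energy follows, and the calculation places the saddle point at a barrier of 24.0 kcal/mol above the reactant at its lowest located minimum, in free energy (harmonic, 1 atm) at ωB97M-V/def2-TZVP//B3LYP-D3(BJ)/def2-SVP in the gas phase. The treatment of low modes after Grimme places the entropy of each vibration between that of a harmonic oscillator and that of a free rotor, closer to the rotor the softer the vibration, while zero-point energy and enthalpy stay harmonic. With this treatment, the step has a barrier of 23.8 kcal/mol above the reactant at its lowest located minimum, in free energy (low modes after Grimme, 1 atm) at ωB97M-V/def2-TZVP//B3LYP-D3(BJ)/def2-SVP in the gas phase. The last variable is the standard state, and both free energies can be quoted again with its other choice. The first of them becomes a barrier of 24.0 kcal/mol above the reactant at its lowest located minimum, in free energy (harmonic, 1 M) at ωB97M-V/def2-TZVP//B3LYP-D3(BJ)/def2-SVP in the gas phase. Its counterpart is a barrier of 23.8 kcal/mol above the reactant at its lowest located minimum, in free energy (low modes after Grimme, 1 M) at ωB97M-V/def2-TZVP//B3LYP-D3(BJ)/def2-SVP in the gas phase.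

From where is the climb counted? This step starts from one molecule, so no complex of two partners enters the question. A further starting point is the end of the path itself, the minimum that the path reaches on the reactant side. From there the step has a barrier of 25.3 kcal/mol above the minimum at the reactant end of the path, in electronic energy at ωB97M-V/def2-TZVP//B3LYP-D3(BJ)/def2-SVP in the gas phase.

What remains is the far end of the path, `C[Si](C)(C)/C(C=C=O)=C\F`. The step has a reaction energy that comes to -0.8 kcal/mol between the minima at the two ends of the path, in electronic energy at ωB97M-V/def2-TZVP//B3LYP-D3(BJ)/def2-SVP in the gas phase. The same path shows a reaction energy that comes to -4.2 kcal/mol between the minima at the two ends of the path, in electronic energy at B3LYP-D3(BJ)/def2-SVP in the gas phase.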